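`N#CC[N:1]=[N+:8]=[N-:7].c1cc([C:9]#[CH:5])ccn1>>N#CC[n:1]1[n:8][n:7][cH:5][c:9]1-c1ccncc1`

`FC(F)(F)c1ccc([N:1]=[N+:8]=[N-:7])cc1.c1cc([C:9]#[CH:5])ccn1>>FC(F)(F)c1ccc(-[n:1]2[n:8][n:7][cH:5][c:9]2-c2ccncc2)cc1`

The pair shown is made of two reactions of a single class: each time, from left to right as drawn, a 1,3-dipolar cycloaddition of an azide to an alkyne.

The single change between the two reactions is the group on N1: the cyanomethyl member carries a cyanomethyl group there, and the 4-(trifluoromethyl)phenyl member carries a 4-(trifluoromethyl)phenyl group. The left-hand side of each reaction has two separate molecules, an organic azide and an alkyne. The azide holds a chain of three nitrogen atoms, N1, N8 and N7, with a formal positive charge on N8 and a formal negative charge on N7. The alkyne, common to both members, has a pyridine ring bonded through the carbon para to its nitrogen to C9; C9 is triple-bonded to C5, which bears a hydrogen. The right-hand side of each reaction is one molecule. It contains a five-membered triazole ring with three adjacent nitrogen atoms. That ring has two bonds absent from the left-hand side: N1-C9 and N7-C5. No link between two atoms is gone. C9-C5, drawn triple on the left, and N8-N7, drawn double on the left, are both drawn as ring bonds on the right. The changed group sits directly on an atom whose bonds change: on the azide's end nitrogen N1 on the left, and on the ring nitrogen N1, bonded to C9, on the right. In the cyanomethyl member a methylene carbon is attached to N1, and the cyano group is attached to that carbon. In the 4-(trifluoromethyl)phenyl member a benzene ring carbon is attached to N1, and the trifluoromethyl group stands para to that carbon.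

Which member has the lower, that is the more negative, reaction energy is said only for differences above 1.0 kcal/mol; the four numbers rest on the structures optimised at B3LYP-D3(BJ)/def2-SVP; right-hand side less left-hand side, taken between the separate, relaxed molecules of the two sides: that is either member's reaction energy; the reaction energies compared are electronic ones, for the gas phase.

The reaction energies at B3LYP-D3(BJ)/def2-SVP are -73.4 kcal/mol (the cyanomethyl member) and -69.0 kcal/mol (the 4-(trifluoromethyl)phenyl member), so that the cyanomethyl member lies 4.4 kcal/mol lower.

For the reaction energy at ωB97M-V/def2-TZVP the calculation returns -72.9 kcal/mol for the cyanomethyl member and -70.0 kcal/mol for the 4-(trifluoromethyl)phenyl member; the cyanomethyl member's reaction energy is the lower of the two, by 2.9 kcal/mol.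

The 4-(trifluoromethyl)phenyl member's reaction energy less the cyanomethyl member's equals the energy of an exchange on paper, in which the 4-(trifluoromethyl)phenyl member's reaction runs forwards and the cyanomethyl member's backwards.

The shifts from B3LYP-D3(BJ)/def2-SVP to ωB97M-V/def2-TZVP are +0.5 kcal/mol (the cyanomethyl member) and -1.0 kcal/mol (the 4-(trifluoromethyl)phenyl member); the difference between the two changes by 1.5 kcal/mol, from +4.4 kcal/mol to +2.9 kcal/mol.

For 697 counted pairs from 504 reactions of the class, a pair's difference changes by a median of 0.4 kcal/mol, against 0.6 kcal/mol for a reaction energy alone, both as sizes; in eight pairs out of ten the change is 0.8 kcal/mol or less; of 438 pairs with a lower member at B3LYP-D3(BJ)/def2-SVP, that member is still the lower at ωB97M-V/def2-TZVP in 398, the other one in none, and the call is too close in 40; the pairs counted for the class include this pair.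

For one more pair from the class, take the difference at ωB97M-V/def2-TZVP to be its value at B3LYP-D3(BJ)/def2-SVP: within 0.8 kcal/mol of that value eight times out of ten; in 398 of the 438 ranked pairs the lower member stays the same; a difference changes by 0.4 kcal/mol in the median, a reaction energy on its own shifts by 0.6 kcal/mol: more, though not twice as much; the accuracy of either level is not what these counts test.

This pair's own difference changes by 1.5 kcal/mol between the two settings, outside the rule's 0.8 kcal/mol; the ranking is the same both times: the cyanomethyl member lies lower at B3LYP-D3(BJ)/def2-SVP and at ωB97M-V/def2-TZVP.

How often such an estimate holds was counted on some computed cases of the class; for further cases it may hold less often.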